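A: The forecaster thought of charge on seeing these structures. The drawing is `CC(c1onc(NC(=O)Nc2cc(Oc3nc(c[n:7]c3)Cl)ccc2)c1)(C)C.CNC(=O)[CH2:9][Cl:1]>>[n+:7]1(cc(Oc2cccc(c2)NC(Nc2noc(c2)C(C)(C)C)=O)nc(c1)Cl)[CH2:9]C(NC)=O.[Cl-:1]`.

B: What kind of step is that?

A: The change drawn is an SN2 attack on an alkyl halide by the ring nitrogen of a pyridine-type heteroarene.

B: And which bonds change?

A: N7-C9 forms and C9-Cl1 breaks. In the product N7 carries a formal positive charge and Cl1 is chloride.

B: What did the thought about charge amount to?

A: The forecaster reasoned that two neutral partners would become a cation and an anion. It argued that only the partners themselves could stabilise that separation. It concluded that this demand should weigh on the barrier.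

B: What about the attacking atom?

A: N7 was expected to be a poor nucleophile. The forecaster reasoned that the second ring nitrogen weakens it. It thought that the chlorine and the aryloxy group would withdraw further density from the ring.

B: Did anything count in favour of the step?

A: The forecaster argued that the neighbouring amide carbonyl should make C9 more reactive. It judged that this would partly offset the weak nucleophile.

B: And the shape of the transition state?

A: The forecaster pictured it as late along the chloride departure. C9-Cl1 should be stretched well beyond its normal length, and N7-C9 should remain long compared with the product.

B: Now the calculation. What stands behind its numbers?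

A: The source of both geometries and energies is OrbMol v2, which is a neural network potential. Gas-phase free energy (298 K, 1 atm, low modes treated after Grimme) is meant, measured from the partners' complex, where nothing else is named.

B: How high is the climb?

A: The calculation arrives at a 38.3 kcal/mol barrier. The blind forecast of 33.0 kcal/mol for the barrier turned out 5.3 kcal/mol too low. The path was followed from a single initial conformer.

B: How straight is the line through the reacting carbon?

A: The computed geometry has N7-C9-Cl1 at 172° at the saddle point.

B: What do the two changing bonds look like there?

A: GFN2-xTB supplied both the charges and the Wiberg bond orders. The same structure carries an N7-C9 bond order of 0.41 in the transition state and a C9-Cl1 bond order of 0.45.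

B: Give me the distances, C9-Cl1 to begin with.

A: Computed values for that bond are a C9-Cl1 distance of 1.79 Å at the path's reactant end and a C9-Cl1 distance of 2.38 Å at the saddle point. The forecast of 2.35 Å for C9-Cl1 proved 0.03 Å too short.

B: And N7-C9?

A: Its two geometries give N7-C9 measuring 1.48 Å at the end of the path and an N7-C9 distance of 1.91 Å at the transition state. The guess of 1.95 Å for N7-C9 proved 0.04 Å too long. The potential aims to copy ωB97M-V/def2-TZVPD.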